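A cyclopropyl group and a selenium atom bearing a methyl group and an oxygen sit on one ring carbon in the reaction as drawn: `C[Se@:5](=[O:9])[C@@:4]1(C2CC2)CCCC[CH2:1]1>>C[Se:5][OH:9].C1CC[CH:1]=[C:4](C2CC2)C1`.

As drawn, from left to right, this step is a selenoxide syn elimination.

What is the molecule on the left? It is built on a six-membered carbon ring. C4 is the ring carbon that bears the cyclopropyl group and Se5, and it carries no hydrogen: its four neighbours are C1, a further ring carbon, a cyclopropyl carbon and Se5. Se5 holds a methyl group and a double bond to O9. C1 is a methylene carbon next to C4, and H1 is one of its two hydrogens.

What stands on the right? There are two separate molecules. In the small selenium compound, Se5 carries a methyl group and a single bond to O9, and O9 carries the former H1. The other molecule is a cyclohexene with C1 and C4 as its alkene carbons, one hydrogen on C1 and the cyclopropyl group on C4.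

Which bonds differ between the two sides? H1-O9 is a new bond. C1-H1 breaks, as H1 passes from C1 to O9. C4-Se5 breaks as well. C1-C4 rises to a double bond.

One set of geometries, optimised at B3LYP-D3(BJ)/def2-SVP, serves both levels; the energies are electronic, in the gas phase; each reaction energy is taken between the separate, relaxed molecules of the two sides. This step's reaction energy is -11.2 kcal/mol at B3LYP/def2-SVP and 0.7 kcal/mol at B3LYP-D3(BJ)/def2-SVP; the shift is +11.9 kcal/mol; the two levels give the reaction energy opposite signs. Over 99 counted steps of this class, the shift has a median of +8.2 kcal/mol, eight of ten from +6.4 kcal/mol to +11.7 kcal/mol; among those counted, this step lies over that span. For a further step of this class, the class's rule gives its reaction energy at B3LYP-D3(BJ)/def2-SVP as the one at B3LYP/def2-SVP plus 8.2 kcal/mol; the margin is 3.5 kcal/mol (how far the span above reaches from its median); it is the shift's spread that the margin measures: how near either level comes to the true value is another matter. Worked on this step, -11.2 kcal/mol plus 8.2 kcal/mol makes -3.0 kcal/mol, where B3LYP-D3(BJ)/def2-SVP gives 0.7 kcal/mol; 3.7 kcal/mol apart, outside the margin.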